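`COC(=O)[C:2]1=[C:4](c2cccc(C#N)c2)[N:9](C)[C:5](=[O:6])[C:7]1=[O:1]>>COC(=O)[C:2](/[C:4](c1cccc(C#N)c1)=[N:9]/C)=[C:7]=[O:1].[C-:5]#[O+:6]`

`COC(=O)[C:2]1=[C:4](C(F)(F)F)[N:9](C)[C:5](=[O:6])[C:7]1=O>>COC(=O)[C:2](/[C:4](C(F)(F)F)=[N:9]/C)=[C:7]=O.[C-:5]#[O+:6]`

The pair shown is made of two reactions of a single class: each time, from left to right as drawn, a loss of carbon monoxide from a pyrrole-2,3-dione to an imidoylketene.

The single change between the two structures is the group on C4: a 3-cyanophenyl group in the 3-cyanophenyl member, a trifluoromethyl group in the trifluoromethyl member. On the left-hand side of each reaction stands one molecule built on a five-membered ring. Its ring runs from C2, double-bonded to C4, through N9, C5 and C7 back to C2. C5 carries the carbonyl oxygen O6, C7 has a carbonyl oxygen of its own, N9 carries a methyl group and C2 the methyl ester group. On the right-hand side stand two molecules: carbon monoxide, made up of C5 and O6, and an open-chain imidoylketene, with C4 as its imine carbon and C7 as its ketene carbon.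

Two bonds of the left-hand side are gone on the right: N9-C5 breaks and C5-C7 breaks. The right-hand side joins no pair of atoms that was unjoined on the left, but four bonds are drawn differently: N9-C4 rises to a double bond, C7-C2 rises to a double bond, C2-C4 drops to a single bond, and C5-O6 rises to a triple bond. In both members the changed group sits directly on C4, an atom whose bonds change, on each side of the reaction. C4 is a ring atom on the left-hand side and the imine carbon on the right, and it stands next to N9, one end of the broken bond N9-C5. The cyano group of the 3-cyanophenyl member lies further off, two ring carbons away from the carbon attached to C4.

Lower means further towards the negative; at 1.0 kcal/mol or less apart, two reaction energies are too close to call; structures are not part of the comparison: reactants and products are the gas-phase ones in both media; a reaction energy is, for both members, the difference between the separate, relaxed molecules of the two sides, left-hand side subtracted from right-hand side; the reaction energies compared are electronic ones, from the single level B3LYP-D3(BJ)/def2-SVP.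

In the gas phase, 38.9 kcal/mol is computed as the reaction energy of the 3-cyanophenyl member, 35.2 kcal/mol as that of the trifluoromethyl member; the trifluoromethyl member's reaction energy is the lower of the two, by 3.7 kcal/mol.

The reaction energies in a conductor-like polarizable continuum model of acetonitrile are 44.2 kcal/mol (the 3-cyanophenyl member) and 38.9 kcal/mol (the trifluoromethyl member); the two differ by 5.3 kcal/mol, with the trifluoromethyl member the lower.

Run the trifluoromethyl member's reaction forwards and the 3-cyanophenyl member's backwards, on paper: the energy of that exchange is the trifluoromethyl member's reaction energy less the 3-cyanophenyl member's.

Between the gas phase and the conductor-like model of acetonitrile the shifts in reaction energy are +5.3 kcal/mol for the 3-cyanophenyl member, +3.7 kcal/mol for the trifluoromethyl member; that takes the difference from -3.7 kcal/mol to -5.3 kcal/mol: a change of 1.6 kcal/mol.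

In this class, where 252 pairs of 158 reactions are counted, by size, reaction energies shift by 4.5 kcal/mol in the median and differences change by 0.7 kcal/mol; eight in ten differences change by no more than 1.5 kcal/mol; for the 196 pairs that can be ranked in the gas phase, the ranking in the conductor-like model of acetonitrile is the same in 174, reversed in 2 and too close to call in 20; this pair was itself counted for the class.

On a further pair from this class, the difference in the gas phase is kept as the estimate in the conductor-like model of acetonitrile, with 1.5 kcal/mol either way covering eight cases out of ten; the ranking is kept in 174 of 196 ranked pairs; single reaction energies are shifted at least twice as much, 4.5 kcal/mol against 0.7 kcal/mol in the median; the counts compare one setting with the other and give no verdict on the continuum model.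

This pair: a change of 1.6 kcal/mol in the difference, outside the 1.5 kcal/mol that covers eight pairs in ten; in the gas phase as in the conductor-like model of acetonitrile, the lower reaction energy belongs to the trifluoromethyl member.

How often such an estimate holds was counted on some computed cases of the class; for further cases it may hold less often.

With the geometries unchanged, a better level, ωB97M-V/def2-TZVP, gives gas-phase reaction energies of +27.9 kcal/mol for the 3-cyanophenyl member and +24.4 kcal/mol for the trifluoromethyl member.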